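`CC(=O)[C:6]1([OH:2])[NH:10][CH:9]1C.[O:5]=[CH2:8]`

Two bonds have to be made, C9-C8 and O5-H2, and two have to be broken, C9-C6 and O2-H2, in `CC(=O)[C:6]1([OH:2])[NH:10][CH:9]1C.[O:5]=[CH2:8]>>CC(=O)[C:6](=[O:2])[NH:10][CH:9](C)[CH2:8][OH:5]`. Take the left-hand side. The first molecule carries a three-membered ring made of two carbons and one nitrogen. One ring carbon, C6, holds a hydroxyl group and an acetyl group; the other, C9, holds a methyl group and a hydrogen. N10 sits between them and carries one hydrogen. The second molecule is formaldehyde, with C8 double-bonded to O5.

On the right-hand side the ring is gone. C6 carries O2 as a carbonyl oxygen and stays bonded to N10 and to the acetyl carbon. N10 links it to C9, and C9 carries the methyl group and a hydroxymethyl group built from C8, O5 and H2. So the hydrogen that sat on O2 ends up on O5, and C9 trades its partner C6 for C8. C6-O2 rises to a double bond and C8-O5 drops to a single bond.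

Anyone planning around this step has three things to ask. Where on the path does the transition state lie? How high is it? And do the bond changes run together or one after the other?

The level is B3LYP-D3(BJ)/def2-SVP in the gas phase and the energies are given in electronic energy, unless something else is named; a barrier is counted from the complex of the two partners. By bond order is meant the Wiberg bond order in the IAO basis.

Near the start of the stretch, the things to look at are the distance from C9 to C8 and the distance from H2 to O5, with the two bonds that are to break beside them. 2% into the stretch of the path in which the bonds change, the electronic energy at B3LYP-D3(BJ)/def2-SVP in the gas phase stands at 10.8 kcal/mol above the complex of the two partners; C9-C8 is 2.52 Å long (bond order 0.06), O5-H2 is 1.69 Å long (0.10), C9-C6 is 1.58 Å long (0.83), O2-H2 is 0.98 Å long (0.77).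

The next place to look is the top of the climb. The transition state comes at 50% of the stretch of the path in which the bonds change. Judged by how far the bond changes have come, the transition state is central. At that spot six of the seven named atoms form a ring, and a bond that changes only in its computed order lies outside it. The same four bonds are the thing to read there. 50% into the stretch of the path in which the bonds change, the electronic energy at B3LYP-D3(BJ)/def2-SVP in the gas phase stands at 28.9 kcal/mol above the complex of the two partners; C9-C8 is 2.19 Å long (bond order 0.39), O5-H2 is 1.21 Å long (0.42), C9-C6 is 1.86 Å long (0.44), O2-H2 is 1.18 Å long (0.45). At the transition state, O5-H2, C9-C6 and O2-H2 are about equally far along.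

How high is that summit? The climb comes out as a 28.9 kcal/mol barrier in electronic energy above the complex of the two partners at B3LYP-D3(BJ)/def2-SVP in the gas phase, and as a 34.2 kcal/mol barrier in electronic energy above the complex of the two partners at ωB97M-V/def2-TZVP//B3LYP-D3(BJ)/def2-SVP in the gas phase.

That leaves the matter of sequence: how do the breaking of C9-C6 and the making of O5-H2 run relative to each other? Along the path C9-C6 and O5-H2 change together.

Past the summit, one more stop remains, close to the end of the stretch. In the drawn product O2 is the oxygen of a carbonyl group on C6, and O5 carries the former H2, so the two hydrogen distances and the two carbon distances are worth reading once more. 96% into the stretch of the path in which the bonds change, the electronic energy at B3LYP-D3(BJ)/def2-SVP in the gas phase stands at 0.9 kcal/mol above the complex of the two partners; C9-C8 is 1.82 Å long (bond order 0.86), O5-H2 is 0.98 Å long (0.76), C9-C6 is 2.11 Å long (0.09), O2-H2 is 1.63 Å long (0.11). At 96% of that stretch the path is not yet at its end: the energy there lies 53.3 kcal/mol above the minimum at the product end of the path. The calculation gives a reaction energy of -52.4 kcal/mol in electronic energy between the minima at the two ends of the path at B3LYP-D3(BJ)/def2-SVP in the gas phase.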